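What has to happen in this step, `O=[c:4]1[o:1][n:2][c:5](-[c:7]2ccc(C3OCCO3)nc2)[o:3]1>>O=[C:4]=[O:1].c1c[c:7]([N:2]=[C:5]=[O:3])cnc1C1OCCO1`, and how high is its barrier?

Start with the bonds. C7-N2 forms, while C7-C5, N2-O1 and C4-O3 break. C5-O3 rises to a double bond, and O1-C4 rises to a double bond as well. That makes one bond formed and three broken, with two further bonds gaining order, all in the same step.

Now look at the reactant, `O=[c:4]1[o:1][n:2][c:5](-[c:7]2ccc(C3OCCO3)nc2)[o:3]1`. Its core is a five-membered ring of C4, O1, N2, C5 and O3. C4 carries an exocyclic oxygen as a carbonyl group and is bonded to both ring oxygens, O1 and O3. N2 stands between O1 and C5, and C5 stands between N2 and O3. C5 also carries a six-membered ring with one nitrogen in it, attached through C7. Across that ring from C7, a ring carbon carries a dioxolane ring.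

Now follow the atoms. Cut N2-O1 and C4-O3, and C4 comes away with O1 and its exocyclic oxygen. Those three atoms are carbon dioxide, `O=[C:4]=[O:1]`. O1-C4 is the bond that gains double-bond character there.

What remains is the short chain of N2, C5 and O3, with the six-membered ring still on C5. N2 has lost its bond to O1 and takes up a new partner: C7-C5 breaks and C7-N2 forms, so that ring shifts from carbon to the neighbouring nitrogen. C5 stays bonded to N2, and C5-O3 rises to a double bond. The result is the isocyanate `O=C=Nc1ccc(C2OCCO2)nc1`. The six-membered ring and the dioxolane ring come through the step intact, and none of the three structures bears a formal charge as drawn.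

What the drawings leave open is the height of the barrier.

Energies are electronic, at B3LYP-D3(BJ)/def2-SVP; the barrier is counted from the minimum at the reactant end of the path; each number in a solvent rests on single points at the gas-phase geometries and is set against the gas phase; 0.5 kcal/mol or less counts as about the same. For this step the calculation finds a barrier of 41.7 kcal/mol in the gas phase.

In acetonitrile the conductor-like model raises the barrier by 0.2 kcal/mol and SMD lowers it by 0.1 kcal/mol: both count as about the same as in the gas phase.

In toluene the conductor-like model raises the barrier by 0.1 kcal/mol and SMD leaves it unchanged to the tenth of a kcal/mol: both count as about the same as in the gas phase.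

In the conductor-like model the barrier comes out about the same in acetonitrile and in toluene: 0.1 kcal/mol apart.

By charge is meant the IAO charge.

The labelled atoms are the ring atoms C4, O1, N2, C5 and O3 of the reactant and C7 of the ring that C5 carries, and at them C7-N2 forms, C7-C5, N2-O1 and C4-O3 break, and C5-O3 and O1-C4 rise to double bonds.

Signs aside, the labelled atoms bear 0.37 e more charge at the transition state than at the reactant end of the path.

Of every 100 steps computed alike whose labelled atoms bear over 0.10 e more charge, signs aside, at the transition state, acetonitrile in the conductor-like model lowers the barrier in 62, leaves it about the same in 21 and raises it in 17: this step is one of the 21 with about the same barrier; in SMD acetonitrile leaves this step's barrier about the same.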